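How high is the barrier of this step, and how far does that number differ from one level of theory to another?

Two bonds have to be made in `CO/[CH:6]=[CH:7]/[CH:2]=[CH2:5].c1cc(C[CH:4]=[O:1])ccn1>>CO[C@H:6]1[CH:7]=[CH:2][CH2:5][C@H:4](Cc2ccncc2)[O:1]1`: C5-C4 and C6-O1. In the drawn structures, C5 is the methylene end of the diene, and C6 is its other end, the carbon that carries the methoxy group. C4 and O1 are the two atoms of the carbonyl group, and C4 also carries the methylene link to the pyridine ring. No bond is drawn as broken outright. C4-O1 drops to a single bond. C5-C2 drops to a single bond, C7-C6 drops to a single bond, and C2-C7 rises to a double bond. The product has a six-membered ring of O1, C4, C5, C2, C7 and C6.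

The step drawn here, read from left to right, is a hetero-Diels-Alder reaction of a diene with a heterodienophile.

At the saddle point the reacting atoms form a ring of six atoms, and the transition state is exo. The saddle point and the minima on both sides were optimised at B3LYP-D3(BJ)/def2-SVP, and every other level here is a single point on those structures. Three things are open. How high does the saddle point stand above the two molecules? How much energy does the whole step release? How far do these numbers differ from level to level?

The level is B3LYP-D3(BJ)/def2-SVP in the gas phase, the energies are given in electronic energy and a barrier is counted from the separated molecules, unless something else is named. Begin with the level of the optimisation itself, where the step has a 10.9 kcal/mol barrier above the separated molecules, in electronic energy at B3LYP-D3(BJ)/def2-SVP in the gas phase. The whole step comes out with a reaction energy that comes to -31.5 kcal/mol between the separate, relaxed molecules of the two sides, in electronic energy at B3LYP-D3(BJ)/def2-SVP in the gas phase.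

The first single point keeps the basis set of the geometry's level, and there the step has a 21.3 kcal/mol barrier above the separated molecules, in electronic energy at B3LYP/def2-SVP//B3LYP-D3(BJ)/def2-SVP in the gas phase. Going from B3LYP-D3(BJ)/def2-SVP to B3LYP/def2-SVP//B3LYP-D3(BJ)/def2-SVP, in electronic energy in the gas phase, raises the barrier, counted from the separated molecules, by 10.4 kcal/mol. The whole step then shows a reaction energy that comes to -23.5 kcal/mol between the separate, relaxed molecules of the two sides, in electronic energy at B3LYP/def2-SVP//B3LYP-D3(BJ)/def2-SVP in the gas phase.

Now hold the method of the geometry's level and change the basis set. That single point places the step at a 14.7 kcal/mol barrier above the separated molecules, in electronic energy at B3LYP-D3(BJ)/def2-TZVP//B3LYP-D3(BJ)/def2-SVP in the gas phase. Going from B3LYP-D3(BJ)/def2-SVP to B3LYP-D3(BJ)/def2-TZVP//B3LYP-D3(BJ)/def2-SVP, in electronic energy in the gas phase, raises the barrier, counted from the separated molecules, by 3.8 kcal/mol. For the whole step, the same single point has a reaction energy that comes to -24.8 kcal/mol between the separate, relaxed molecules of the two sides, in electronic energy at B3LYP-D3(BJ)/def2-TZVP//B3LYP-D3(BJ)/def2-SVP in the gas phase.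

Next comes another method on that same basis set, with a 12.0 kcal/mol barrier above the separated molecules, in electronic energy at PBE0-D3(BJ)/def2-TZVP//B3LYP-D3(BJ)/def2-SVP in the gas phase. Going from B3LYP-D3(BJ)/def2-SVP to PBE0-D3(BJ)/def2-TZVP//B3LYP-D3(BJ)/def2-SVP, in electronic energy in the gas phase, raises the barrier, counted from the separated molecules, by 1.1 kcal/mol. Its figure for the whole step is a reaction energy that comes to -34.6 kcal/mol between the separate, relaxed molecules of the two sides, in electronic energy at PBE0-D3(BJ)/def2-TZVP//B3LYP-D3(BJ)/def2-SVP in the gas phase.

One method remains, and it appears on both basis sets. On the basis set of the geometry's level it gives a 13.8 kcal/mol barrier above the separated molecules, in electronic energy at ωB97X-D/def2-SVP//B3LYP-D3(BJ)/def2-SVP in the gas phase. Going from B3LYP-D3(BJ)/def2-SVP to ωB97X-D/def2-SVP//B3LYP-D3(BJ)/def2-SVP, in electronic energy in the gas phase, raises the barrier, counted from the separated molecules, by 2.9 kcal/mol. Its whole step stands at a reaction energy that comes to -37.6 kcal/mol between the separate, relaxed molecules of the two sides, in electronic energy at ωB97X-D/def2-SVP//B3LYP-D3(BJ)/def2-SVP in the gas phase.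

On the other basis set, the same method gives a 17.0 kcal/mol barrier above the separated molecules, in electronic energy at ωB97X-D/def2-TZVP//B3LYP-D3(BJ)/def2-SVP in the gas phase. Across the whole step, that single point shows a reaction energy that comes to -31.4 kcal/mol between the separate, relaxed molecules of the two sides, in electronic energy at ωB97X-D/def2-TZVP//B3LYP-D3(BJ)/def2-SVP in the gas phase. Going from B3LYP-D3(BJ)/def2-SVP to ωB97X-D/def2-TZVP//B3LYP-D3(BJ)/def2-SVP, in electronic energy in the gas phase, raises the barrier, counted from the separated molecules, by 6.1 kcal/mol.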